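Start with the ring of atoms in which the bonds change, and read it off the reaction as drawn, `[N-:8]=[N+:4]=[O:1].COC(OC)/[CH:6]=[CH:2]\C>>COC(OC)[C@H:6]1[O:1][N:4]=[N:8][C@H:2]1C`: at the saddle point O1, N4, N8, C2 and C6 form a ring of five atoms. As drawn, from left to right, this step is a 1,3-dipolar cycloaddition of nitrous oxide to an alkene.

What do you have on the left? The molecule `[N-:8]=[N+:4]=[O:1]` is a chain of three atoms, with O1 and N8 each double-bonded to N4; N4 carries the formal plus charge and N8 the formal minus charge. Its partner, `C/[CH:2]=[CH:6]\C(OC)OC`, has its double bond between C6 and C2. C6 bears one hydrogen and a dimethoxymethyl group, C2 bears one hydrogen and a methyl group, and these two groups stand cis as drawn.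

Which bonds must change? Two bonds form: O1-C6 joins the oxygen to the carbon with the dimethoxymethyl group, and N8-C2 joins the outer nitrogen to the carbon with the methyl group. O1-N4 drops to a single bond, and so does C6-C2.

And what do you get on the right? You get `COC(OC)[C@H:6]1[O:1][N:4]=[N:8][C@H:2]1C`, a neutral five-membered ring of one oxygen, two nitrogens and two carbons, with C6 and C2 now stereocentres.

In this class two molecules meet at the saddle point; level, geometries and harmonic frequencies: B3LYP-D3(BJ)/def2-SVP; ideal gases, 298.15 K, 1 atm each; barriers count from the separated molecules. The Gibbs free energy of activation is the electronic barrier plus the changes in zero-point energy and thermal enthalpy, plus the entropy term, which is minus the temperature times the change in entropy. This step's barrier goes from 22.9 kcal/mol in electronic energy to 36.2 kcal/mol in free energy: by +13.3 kcal/mol. Taken alone the entropy term amounts to +12.9 kcal/mol; joining two freely moving molecules into one unit at the saddle point trades translation and rotation for vibration. +12.1 kcal/mol is the median correction over 284 of the class's steps, and +11.7 kcal/mol to +12.7 kcal/mol holds four in five of them; the step told here lies over that range. The class's lesson for a further step: electronic barrier plus 12.1 kcal/mol for the barrier in free energy; a margin of 0.6 kcal/mol covered at least four in five counted steps. Applied here the rule yields 35.0 kcal/mol, the calculation 36.2 kcal/mol; that leaves 1.2 kcal/mol, which is outside the margin.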